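Let us stand at the reactant end, with both molecules still whole on the board. One is `Cl[C:1]#[N+:9][N-:5]c1ccccc1`: a chlorine on C1, C1 drawn triply bonded to N9, N9 carrying the formal plus, N5 carrying the formal minus and the phenyl ring. The other is `CO[CH:8]=[CH2:2]`: a methoxy group on C8, and C8 doubly bonded to the methylene carbon C2.

Now the product, `CO[C@H:8]1[C:1](Cl)=[N:9][N:5](c2ccccc2)[CH2:2]1`. We read off what must happen. C1-C8 forms, and N5-C2 forms. That puts the carbon with the chlorine next to the carbon with the methoxy group, and the nitrogen with the phenyl ring next to the methylene. As drawn, C1-N9 drops to a double bond and C8-C2 drops to a single bond. The atoms C1, N9, N5, C2 and C8 are then linked in a circle, so a ring closes, and the formal charges on the two nitrogens are gone.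

What do we want to know? Where on the way does the transition state lie? How long are the two new bonds there, and what bond orders do they carry? How high is the barrier? And where do the atoms stand near the product end?

Two conventions go up in the corner of the board. For anything in bond orders, the bond orders are of Wiberg's kind, in the IAO basis. For anything in kcal/mol, energies are given in electronic energy at B3LYP-D3(BJ)/def2-SVP in the gas phase, unless something else is named, and a barrier is counted from the complex of the two partners.

We walk along the path and stop at the top. The things to look at there are the C1 to C8 distance and the N5 to C2 distance across the ring of five reacting atoms. In the calculation, at 33% of the stretch of the path in which the bonds change the electronic energy at B3LYP-D3(BJ)/def2-SVP in the gas phase is 8.5 kcal/mol above the complex of the two partners, with C1-C8 at 2.33 Å (bond order 0.23), N5-C2 at 2.44 Å (0.20). As for the position of that point, judged by how far the bond changes have come, the transition state is early.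

That gives the height of the step on the path itself: the calculation finds an 8.5 kcal/mol barrier in electronic energy above the complex of the two partners at B3LYP-D3(BJ)/def2-SVP in the gas phase. On the same geometries, the second method yields an 11.5 kcal/mol barrier in electronic energy above the complex of the two partners at ωB97M-V/def2-TZVP//B3LYP-D3(BJ)/def2-SVP in the gas phase.

Is there any stop on the far side, or does the ring close in one go? On this, the path runs in one stage.

Each new bond also has a computed midpoint. For the carbon-carbon bond, C1-C8 is half changed at 52% of the stretch of the path in which the bonds change. For the nitrogen-carbon bond, N5-C2 is half changed at 56% of that stretch.

Then we go on to the product end and look at the same two distances once again, along with the energy: at 97% of the stretch of the path in which the bonds change the electronic energy at B3LYP-D3(BJ)/def2-SVP in the gas phase is 37.0 kcal/mol below the complex of the two partners, with C1-C8 at 1.61 Å (bond order 0.91), N5-C2 at 1.64 Å (0.89).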